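`O=[C:6]1[CH2:2][CH:5]=[CH:9][C@H:7](c2ccccn2)[O:3]1`

How high is the barrier for this ring to lose carbon dioxide, and how much does the number depend on the level of theory?

Let us begin with the drawing. The ring has six atoms. C7 carries a pyridine ring, joined through the carbon next to its nitrogen, and it is also bonded to the ring oxygen O3 and to the alkene carbon C9. On the other side of O3 stands the carbonyl carbon C6, and C6 is bonded to the methylene carbon C2. C2 in turn sits next to C5, the other end of the ring double bond. Here is the reaction as drawn: `O=[C:6]1[CH2:2][CH:5]=[CH:9][C@H:7](c2ccccn2)[O:3]1>>O=[C:6]=[O:3].c1ccc(/[CH:7]=[CH:9]/[CH:5]=[CH2:2])nc1`.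

The step drawn here, read from left to right, is a retro-hetero-Diels-Alder loss of carbon dioxide from a 3,6-dihydro-2-pyranone to a diene.

Reading both sides, C2-C6 breaks and C7-O3 breaks. C2-C5 and C9-C7 each rise to a double bond, O3-C6 rises to a double bond, and C5-C9 drops to a single bond.

The saddle point and the minima on both sides were optimised at B3LYP-D3(BJ)/def2-SVP, and each of the other levels is a single point on those structures. That leaves three questions. How high is the barrier at the level of the geometry? What does each other level give for the same structures? And what separates each of them from the level of the geometry?

Energies are given in electronic energy at B3LYP-D3(BJ)/def2-SVP in the gas phase, unless something else is named, and a barrier is counted from the reactant at its lowest located minimum. For this ring, the calculation arrives at a barrier of 33.0 kcal/mol in electronic energy above the reactant at its lowest located minimum at B3LYP-D3(BJ)/def2-SVP in the gas phase. Keeping the same functional name, the next single point brings a barrier of 29.7 kcal/mol in electronic energy above the reactant at its lowest located minimum at B3LYP-D3(BJ)/def2-TZVP//B3LYP-D3(BJ)/def2-SVP in the gas phase. Two single points with a different functional name remain. One of them yields a barrier of 37.6 kcal/mol in electronic energy above the reactant at its lowest located minimum at ωB97X-D/6-311+G(d,p)//B3LYP-D3(BJ)/def2-SVP in the gas phase. The other yields a barrier of 38.5 kcal/mol in electronic energy above the reactant at its lowest located minimum at ωB97X-D/def2-TZVP//B3LYP-D3(BJ)/def2-SVP in the gas phase.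

Now the balance of the whole step, with carbon dioxide and the diene on the right. The level of the geometry has a reaction energy in electronic energy between the separate, relaxed molecules of the two sides at B3LYP-D3(BJ)/def2-SVP in the gas phase that comes to -2.9 kcal/mol. Beside it stands a reaction energy in electronic energy between the separate, relaxed molecules of the two sides at B3LYP-D3(BJ)/def2-TZVP//B3LYP-D3(BJ)/def2-SVP in the gas phase that comes to -9.0 kcal/mol. The remaining two single points give a reaction energy in electronic energy between the separate, relaxed molecules of the two sides at ωB97X-D/6-311+G(d,p)//B3LYP-D3(BJ)/def2-SVP in the gas phase that comes to -2.7 kcal/mol, and a reaction energy in electronic energy between the separate, relaxed molecules of the two sides at ωB97X-D/def2-TZVP//B3LYP-D3(BJ)/def2-SVP in the gas phase that comes to -3.7 kcal/mol.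

Back to the barrier, then, and to the third question, taking the levels in the same order. In electronic energy in the gas phase, the change from B3LYP-D3(BJ)/def2-SVP to B3LYP-D3(BJ)/def2-TZVP//B3LYP-D3(BJ)/def2-SVP lowers the barrier, counted from the reactant at its lowest located minimum, by 3.2 kcal/mol. Next, in electronic energy in the gas phase, the change from B3LYP-D3(BJ)/def2-SVP to ωB97X-D/6-311+G(d,p)//B3LYP-D3(BJ)/def2-SVP raises the barrier, counted from the reactant at its lowest located minimum, by 4.6 kcal/mol. Finally, in electronic energy in the gas phase, the change from B3LYP-D3(BJ)/def2-SVP to ωB97X-D/def2-TZVP//B3LYP-D3(BJ)/def2-SVP raises the barrier, counted from the reactant at its lowest located minimum, by 5.5 kcal/mol.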